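Which groups sit on or next to the reacting atoms, as drawn? The propyl member runs `CCC[C:6]1=[CH:2][CH:3]=[CH:1][C@@H:9]1[B:5](C)C>>CCC[C:6]1=[CH:9][C@@H:1]([B:5](C)C)[CH:3]=[CH:2]1`, and the bromo member runs `C[B:5](C)[C@H:9]1[CH:1]=[CH:3][CH:2]=[C:6]1Br>>C[B:5](C)[C@@H:1]1[CH:9]=[C:6](Br)[CH:2]=[CH:3]1`. In each, a dimethylboryl group stands on C9 of a five-membered ring; B5-C9 breaks while B5-C1 forms, and the boron ends up on C1. The one change is the group on C6: propyl in one member, bromine in the other. C6 is bonded directly to C9, the atom that gives up boron, and it carries no bond to boron on either side. C9-C6 gains double-bond character while C2-C6 drops to a single bond, so C6 stands in a double bond in both reactant and product; C2-C3 rises to a double bond and C1-C3 drops to a single bond.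

What should such a group do to the barrier? The forecaster pictured boron as an electron-deficient bridge over C9 and C1 at the transition state. It reasoned that C6, C2 and C3 would act as an allyl fragment holding the density that boron had partly released, with negative character on C6 and C3. It thought that a group accepting negative charge on C6 should ease the barrier, and that a group pushing density into the ring should raise it. The forecaster expected bromine to stabilise a partial negative charge on C6 by inductive withdrawal, and it expected the propyl group to act as a mild donor. The forecaster concluded that the bromo member would have the lower barrier. It guessed a size for the gap as well.

Energies are needed now, and the level is ωB97M-V/def2-TZVP//B3LYP-D3(BJ)/def2-SVP in the gas phase and the energies are given in electronic energy, unless something else is named; a barrier is counted from the reactant at its lowest located minimum. The blind forecast that the bromo member would have the lower barrier does not hold: the barrier in electronic energy above the reactant at its lowest located minimum at ωB97M-V/def2-TZVP//B3LYP-D3(BJ)/def2-SVP in the gas phase for the propyl member, 3.1 kcal/mol, is lower than that for the bromo member, 4.3 kcal/mol. As for the size of the gap, the blind forecast of 2.0 kcal/mol for the gap by which the bromo member would lie below the other, both barriers taken in electronic energy above the reactant at its lowest located minimum at ωB97M-V/def2-TZVP//B3LYP-D3(BJ)/def2-SVP in the gas phase, came out 3.2 kcal/mol too large. What separates the two members, plainly stated? The barrier in electronic energy above the reactant at its lowest located minimum at ωB97M-V/def2-TZVP//B3LYP-D3(BJ)/def2-SVP in the gas phase of the propyl member lies 1.2 kcal/mol below that of the bromo member.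

A barrier alone leaves open what happens at the saddle point. What has to be known there is how each bond stands in each member, and by bond order is meant the Wiberg bond order in the IAO basis, at B3LYP-D3(BJ)/def2-SVP. The group sits next to C9. The bond to ask about next is B5-C9, and its partner is B5-C1. What lengths does the propyl member show? B5-C1 at the transition state of the propyl member, 1.79 Å, and B5-C9, 1.76 Å, are about the same. And what does the bromo member show? B5-C1 at the transition state of the bromo member, 1.78 Å, and B5-C9, 1.79 Å, are about the same. How do the distances and the progress of each bond compare, member against member? The two members are about the same in the B5-C1 distance, the B5-C9 distance, the share of its change in bond order that B5-C1 has made and the share of its change in bond order that B5-C9 has made, all at the transition state. Where on the path does each saddle point stand? The transition state is central in both members.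

One question remains about the step itself: where does it end? The reaction energy in electronic energy between the separate, relaxed molecules of the two sides at ωB97M-V/def2-TZVP//B3LYP-D3(BJ)/def2-SVP in the gas phase for the bromo member, 1.0 kcal/mol, is higher than that for the propyl member, -0.1 kcal/mol. Last, does the order of the barriers hang on the energy method? The barrier in electronic energy above the reactant at its lowest located minimum at B3LYP-D3(BJ)/def2-SVP in the gas phase for the propyl member, 3.6 kcal/mol, is lower than that for the bromo member, 4.7 kcal/mol.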